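`Br[c:2]1[cH:7][cH:3]o[cH:1]1.O=[N+]([O-])/[CH:5]=[CH:6]/C(F)(F)F`

Let us put the bonds on the board before anything else. C3-C5 forms and C1-C6 forms; these are the two new bonds. Inside the furan ring, C3-C7 drops to a single bond and C2-C1 drops to a single bond, while C7-C2 rises to a double bond. In the alkene partner, C5-C6 drops to a single bond.

Now the molecules. We have `Br[c:2]1[cH:7][cH:3]o[cH:1]1`, where C1 and C3 flank the ring oxygen and C2 carries the bromine. Opposite it we write `O=[N+]([O-])/[CH:5]=[CH:6]/C(F)(F)F`, with the nitro group on C5 and the trifluoromethyl group on C6. What comes out is the oxygen-bridged bicycle `O=[N+]([O-])[C@H:5]1[C@H:3]2O[C@H:1]([C:2](Br)=[CH:7]2)[C@@H:6]1C(F)(F)F`. At the saddle point the reacting atoms form a ring of six atoms, and the approach is exo.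

We come to the cost of all this, and we need a convention for it: energies are given in electronic energy at B3LYP-D3(BJ)/def2-SVP in the gas phase, unless something else is named, and a barrier is counted from the separated molecules. The saddle point and the minima on both sides are optimised there, and every other level is a single point on those structures. For the climb we write down a barrier of 8.5 kcal/mol in electronic energy above the separated molecules at B3LYP-D3(BJ)/def2-SVP in the gas phase. For the other side of the step we have a reaction energy in electronic energy between the separate, relaxed molecules of the two sides at B3LYP-D3(BJ)/def2-SVP in the gas phase that comes to -18.4 kcal/mol.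

How far does the number on the board depend on the level that we name with it? We take the levels in the order of their names.

We begin with the same basis set and leave off the dispersion term. That single point yields a barrier of 18.5 kcal/mol in electronic energy above the separated molecules at B3LYP/def2-SVP//B3LYP-D3(BJ)/def2-SVP in the gas phase. As for the shift, set against B3LYP-D3(BJ)/def2-SVP, B3LYP/def2-SVP//B3LYP-D3(BJ)/def2-SVP raises the barrier, counted from the separated molecules, by 10.1 kcal/mol, both in electronic energy in the gas phase.

Next we write a barrier of 17.7 kcal/mol in electronic energy above the separated molecules at B3LYP/6-31G(d)//B3LYP-D3(BJ)/def2-SVP in the gas phase. Here, set against B3LYP-D3(BJ)/def2-SVP, B3LYP/6-31G(d)//B3LYP-D3(BJ)/def2-SVP raises the barrier, counted from the separated molecules, by 9.3 kcal/mol, both in electronic energy in the gas phase.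

With the dispersion term back in place, the calculation gives a barrier of 7.7 kcal/mol in electronic energy above the separated molecules at B3LYP-D3(BJ)/6-31G(d)//B3LYP-D3(BJ)/def2-SVP in the gas phase. In this case, set against B3LYP-D3(BJ)/def2-SVP, B3LYP-D3(BJ)/6-31G(d)//B3LYP-D3(BJ)/def2-SVP moves the barrier, counted from the separated molecules, by 0.8 kcal/mol, which counts as about the same, both in electronic energy in the gas phase.

What does the triple-zeta basis set do to this saddle point? Set against B3LYP-D3(BJ)/def2-SVP, B3LYP-D3(BJ)/def2-TZVP//B3LYP-D3(BJ)/def2-SVP raises the barrier, counted from the separated molecules, by 5.4 kcal/mol, both in electronic energy in the gas phase. The product side comes with a reaction energy in electronic energy between the separate, relaxed molecules of the two sides at B3LYP-D3(BJ)/def2-TZVP//B3LYP-D3(BJ)/def2-SVP in the gas phase that comes to -11.9 kcal/mol.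

One level remains on our board. Set against B3LYP-D3(BJ)/def2-SVP, PBE0-D3(BJ)/def2-SVP//B3LYP-D3(BJ)/def2-SVP lowers the barrier, counted from the separated molecules, by 3.4 kcal/mol, both in electronic energy in the gas phase. Beside it we note a reaction energy in electronic energy between the separate, relaxed molecules of the two sides at PBE0-D3(BJ)/def2-SVP//B3LYP-D3(BJ)/def2-SVP in the gas phase that comes to -27.2 kcal/mol. Outside that comparison, ωB97M-V/def2-TZVP, which benchmarks usually find more accurate, gives this step a barrier of 13.0 kcal/mol and a reaction energy of -21.7 kcal/mol on the same geometries.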